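Two molecules stand at the reactant end of the path, each bonded as on the left of this scheme: `O=C1CC[N+:6](=[CH2:2])[N-:5]1.N#Cc1cccc([C:1]#[CH:3])c1>>N#Cc1cccc([C:1]2=[CH:3][CH2:2][N:6]3CCC(=O)[N:5]32)c1`. The step drawn here, read from left to right, is a 1,3-dipolar cycloaddition of an azomethine imine to an alkyne.

The left partner, `[CH2:2]=[N+:6]1CCC(=O)[N-:5]1`, is a five-membered ring with two neighbouring nitrogens and a carbonyl group. N5 is bonded to N6 and to the carbonyl carbon, and it carries the negative charge. N6 carries the positive charge and a double bond to C2, a methylene carbon outside the ring. The other partner, `[CH:3]#[C:1]c1cccc(C#N)c1`, is a benzene ring with a cyano group and, meta to it, a terminal alkyne. C1 is the alkyne carbon on the benzene ring, and C3 is the alkyne carbon that carries the hydrogen. The drawn product, `N#Cc1cccc(C2=CCN3CCC(=O)N23)c1`, has two five-membered rings that share a nitrogen-nitrogen bond.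

Two bonds form: C2-C3 and N5-C1. C2-C3 joins the methylene carbon to the alkyne end that carries the hydrogen. N5-C1 joins the negatively charged nitrogen to the alkyne end that carries the benzene ring. C2-N6 drops to a single bond, and C3-C1 goes from a triple bond to a double bond. The new ring holds C1, C3, C2, N6 and N5, in that order. The cyano group and the ring carbonyl are drawn alike on both sides.

Unless the sentence names something else, read every energy as electronic energy at B3LYP-D3(BJ)/def2-SVP in the gas phase and every barrier as measured from the complex of the two partners. By bond order is meant the Wiberg bond order in the IAO basis, by charge the IAO charge.

Take the two new bonds by their labels, C2-C3 and N5-C1: 25% of the way along the stretch of the path in which the bonds change, the electronic energy at B3LYP-D3(BJ)/def2-SVP in the gas phase lies 12.1 kcal/mol above the complex of the two partners; C2-C3 measures 2.19 Å (bond order 0.30), N5-C1 measures 2.54 Å (0.14).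

Where does the transition state lie? The transition state comes at 29% of the stretch of the path in which the bonds change. Judged by how far the bond changes have come at the transition state, 26% on average (under 40% early, over 60% late), the transition state is early; the per cent of the stretch says where it lies on the way, which is another measure.

How high is that point? The calculation finds a 12.4 kcal/mol barrier in electronic energy above the complex of the two partners at B3LYP-D3(BJ)/def2-SVP in the gas phase. Beside it stands a 16.5 kcal/mol barrier in electronic energy above the complex of the two partners at ωB97M-V/def2-TZVP//B3LYP-D3(BJ)/def2-SVP in the gas phase.

Which of the two new bonds has come further at the transition state? At the transition state, C2-C3 is further along than N5-C1.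

Do the two new bonds change together or one after the other? Along the path C2-C3 changes before N5-C1. C2-C3 is half changed at 36% of the stretch of the path in which the bonds change, and N5-C1 is half changed at 68% of that stretch. Along the path the bonds change in one stage.

Back to C2-C3 and N5-C1 once more: 98% of the way along the stretch of the path in which the bonds change, the electronic energy at B3LYP-D3(BJ)/def2-SVP in the gas phase lies 32.8 kcal/mol below the complex of the two partners; C2-C3 measures 1.53 Å (bond order 1.00), N5-C1 measures 1.51 Å (0.96). From the point at 98% of that stretch the energy has 17.5 kcal/mol yet to fall to the minimum at the product end of the path. The calculation gives a reaction energy that comes to -50.3 kcal/mol in electronic energy between the minima at the two ends of the path at B3LYP-D3(BJ)/def2-SVP in the gas phase.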